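`[H]/[O+]=C(/[C-:6]=[NH2+])[N:3]([CH2-:7])[CH3:9]`

Two bonds carry this step: C9-C6 forms and C9-N3 breaks. In the reactant `[H]/[O+]=C(/[C-:6]=[NH2+])[N:3]([CH2-:7])[CH3:9]` the methyl carbon C9 is bonded to N3, which also bears the methylene carbon C7, drawn with a negative formal charge. N3 is bonded to the carbon that holds the protonated oxygen, and this same carbon is bonded to C6, itself drawn with a negative charge next to a cationic nitrogen. C9 and C6 are thus separated by N3 and one carbon atom, and the methyl group has to pass from N3 to C6 across that carbon. In the product `N/[C:6](=C(\O)[N:3]=[CH2:7])[CH3:9]` no formal charges remain. C9 is a methyl group on C6, C6 is doubly bonded to the carbon with the hydroxyl group, and C7-N3 rises to a double bond, while the carbon-oxygen bond and the bond from C6 to the NH2 nitrogen both drop to single bonds.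

The saddle point and the minima on both sides of it were optimised at B3LYP-D3(BJ)/def2-SVP in the gas phase; each of the other levels is a single point on those geometries. What is open is a matter of energy. How high is the barrier for moving a methyl group from nitrogen to carbon in this way? What does each of the other levels give for it, and what for the reaction energy?

A convention comes before the energies: unless something else is named, an energy here is an electronic energy at B3LYP-D3(BJ)/def2-SVP in the gas phase, and a barrier is counted from the minimum at the reactant end of the path. For the climb to the saddle point, on the geometries optimised at B3LYP-D3(BJ)/def2-SVP, the saddle point's and those of the minima on both sides, the barrier in electronic energy above the minimum at the reactant end of the path in the gas phase comes to 44.7 kcal/mol at B3LYP-D3(BJ)/def2-SVP, 44.9 kcal/mol at B3LYP/def2-SVP and 50.4 kcal/mol at M06-2X/def2-TZVP.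

The reaction energies are taken in the same order of levels. The geometry's own level yields a reaction energy of -54.8 kcal/mol in electronic energy between the minima at the two ends of the path at B3LYP-D3(BJ)/def2-SVP in the gas phase. The second level gives a reaction energy of -54.9 kcal/mol in electronic energy between the minima at the two ends of the path at B3LYP/def2-SVP//B3LYP-D3(BJ)/def2-SVP in the gas phase. The third level has a reaction energy of -55.9 kcal/mol in electronic energy between the minima at the two ends of the path at M06-2X/def2-TZVP//B3LYP-D3(BJ)/def2-SVP in the gas phase.

Now the shifts of the barrier against the geometry's own level. Set against B3LYP-D3(BJ)/def2-SVP, B3LYP/def2-SVP//B3LYP-D3(BJ)/def2-SVP moves the barrier, counted from the minimum at the reactant end of the path, by 0.2 kcal/mol, which counts as about the same, both in electronic energy in the gas phase. Set against B3LYP-D3(BJ)/def2-SVP, M06-2X/def2-TZVP//B3LYP-D3(BJ)/def2-SVP raises the barrier, counted from the minimum at the reactant end of the path, by 5.7 kcal/mol, both in electronic energy in the gas phase.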